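`O=C(C(F)(F)F)/[CH:1]=[S+:7]/[O-:9].COC(=O)[C:2]#[C:4]C(F)(F)F`

The bonds of this step change in a ring of five atoms, C1, C2, C4, O9 and S7, and the reaction as drawn is `O=C(C(F)(F)F)/[CH:1]=[S+:7]/[O-:9].COC(=O)[C:2]#[C:4]C(F)(F)F>>COC(=O)[C:2]1=[C:4](C(F)(F)F)[O:9][S:7][C@H:1]1C(=O)C(F)(F)F`.

The step drawn here, read from left to right, is a 1,3-dipolar cycloaddition of a sulfine (a thiocarbonyl oxide) to an alkyne. This sulfine has two forms, and this step starts from the one with the larger group on carbon across from the oxygen; its barrier and reaction energy count from that form alone.

What does the drawing itself settle? C1 carries a hydrogen and the trifluoroacetyl group, and O9 stands on S7. In the alkyne, C2 carries the ester group and C4 the trifluoromethyl group. Two bonds form, C1-C2 and O9-C4, while C1-S7 drops to a single bond and C2-C4 drops to a double bond. The product holds a five-membered ring with one sulfur and one oxygen in it.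

How high, then, is the climb to the saddle point, and is there one answer? A barrier needs a convention: unless something else is named, barriers are counted from the separated molecules and given in electronic energy, in the gas phase, at ωB97M-V/def2-TZVP//B3LYP-D3(BJ)/def2-SVP. On that footing, the calculation gives a barrier of 17.2 kcal/mol at ωB97M-V/def2-TZVP//B3LYP-D3(BJ)/def2-SVP in the gas phase, in electronic energy, above the separated molecules.

What becomes of this figure as the kind of energy changes, with the saddle point and the molecules left as they are? With zero-point energy, the step has a barrier of 18.0 kcal/mol at ωB97M-V/def2-TZVP//B3LYP-D3(BJ)/def2-SVP in the gas phase, in electronic energy with zero-point energy, above the separated molecules. Enthalpy gives a barrier of 17.6 kcal/mol at ωB97M-V/def2-TZVP//B3LYP-D3(BJ)/def2-SVP in the gas phase, in enthalpy, above the separated molecules. Free energy brings a barrier of 33.9 kcal/mol at ωB97M-V/def2-TZVP//B3LYP-D3(BJ)/def2-SVP in the gas phase, in free energy (harmonic, 1 atm), above the separated molecules. Treating the low modes after Grimme gives a barrier of 33.9 kcal/mol at ωB97M-V/def2-TZVP//B3LYP-D3(BJ)/def2-SVP in the gas phase, in free energy (low modes after Grimme, 1 atm), above the separated molecules.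

Does the choice of standard state count as well? The standard state fixes the reference to which a free energy refers: for a dissolved molecule that reference is a set concentration, and for a gas it is a set pressure. Moving to the concentration standard gives a barrier of 32.0 kcal/mol at ωB97M-V/def2-TZVP//B3LYP-D3(BJ)/def2-SVP in the gas phase, in free energy (harmonic, 1 M), above the separated molecules. With the low modes after Grimme, the same standard gives a barrier of 32.0 kcal/mol at ωB97M-V/def2-TZVP//B3LYP-D3(BJ)/def2-SVP in the gas phase, in free energy (low modes after Grimme, 1 M), above the separated molecules.

What do other levels give on the same geometries? Side by side, the barrier in electronic energy above the separated molecules in the gas phase, always with the saddle point and the minima on both sides as optimised at B3LYP-D3(BJ)/def2-SVP, comes to 6.1 kcal/mol at B3LYP-D3(BJ)/def2-SVP, 16.1 kcal/mol at B3LYP-D3(BJ)/def2-TZVP, 17.7 kcal/mol at M06-2X/def2-TZVP, 15.3 kcal/mol at PBE0-D3(BJ)/def2-TZVP and 17.2 kcal/mol at ωB97M-V/def2-TZVP. Measured against the geometry's own level, in electronic energy in the gas phase, the change from B3LYP-D3(BJ)/def2-SVP to B3LYP-D3(BJ)/def2-TZVP//B3LYP-D3(BJ)/def2-SVP raises the barrier, counted from the separated molecules, by 10.0 kcal/mol. For a second level, in electronic energy in the gas phase, the change from B3LYP-D3(BJ)/def2-SVP to M06-2X/def2-TZVP//B3LYP-D3(BJ)/def2-SVP raises the barrier, counted from the separated molecules, by 11.6 kcal/mol. For a third, in electronic energy in the gas phase, the change from B3LYP-D3(BJ)/def2-SVP to PBE0-D3(BJ)/def2-TZVP//B3LYP-D3(BJ)/def2-SVP raises the barrier, counted from the separated molecules, by 9.2 kcal/mol.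

What does a surrounding medium do to the barrier? For acetonitrile, the barrier, counted from the separated molecules, rises by 2.1 kcal/mol on the way from the gas phase into a conductor-like polarizable continuum model of acetonitrile, at B3LYP-D3(BJ)/def2-SVP, in electronic energy, and the barrier, counted from the separated molecules, rises by 1.5 kcal/mol on the way from the gas phase into the SMD (solvation model based on density) continuum model of acetonitrile, at B3LYP-D3(BJ)/def2-SVP, in electronic energy. For toluene, the barrier, counted from the separated molecules, rises by 1.2 kcal/mol on the way from the gas phase into a conductor-like polarizable continuum model of toluene, at B3LYP-D3(BJ)/def2-SVP, in electronic energy, and the barrier, counted from the separated molecules, rises by 1.4 kcal/mol on the way from the gas phase into the SMD (solvation model based on density) continuum model of toluene, at B3LYP-D3(BJ)/def2-SVP, in electronic energy.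

Where does the step lead once the ring has closed? The step has a reaction energy of -60.3 kcal/mol at B3LYP-D3(BJ)/def2-SVP in the gas phase, in electronic energy, between the minima at the two ends of the path. It also has a reaction energy of -53.2 kcal/mol at ωB97M-V/def2-TZVP//B3LYP-D3(BJ)/def2-SVP in the gas phase, in electronic energy, between the minima at the two ends of the path.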